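`CC(C)(C)OC[CH:1]=[O+:3][BH-:7](C)C`

C1 carries one hydrogen and a methylene group, and that methylene group bears a tert-butoxy group through an ether oxygen; B7 carries two methyl groups and the hydrogen H7, and O3 stands between C1 and B7 in the reaction as drawn: `CC(C)(C)OC[CH:1]=[O+:3][BH-:7](C)C>>CC(C)(C)OC[CH2:1][O:3][B:7](C)C`. The step drawn here, read from left to right, is a hydride shift from boron to carbon in the Lewis adduct of a borane and a carbonyl compound.

What is the molecule on the left? It is one species, an aldehyde whose carbonyl oxygen O3 is bonded to dimethylborane. C1 and O3 share a double bond as drawn. O3 bears a formal positive charge, B7 bears a formal negative charge, and B7 has four bonds: to O3, to H7 and to two methyl carbons.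

What is the molecule on the right? It is also one species, with no formal charge on any atom. C1 is now a methylene carbon, O3 is bonded to C1 and to B7, and B7 has three bonds: to O3 and to two methyl carbons.

Which bonds differ between the two sides? H7-C1 forms, and it is the new bond of the product. B7-H7 breaks, as H7 passes from boron to carbon. C1-O3 drops to a single bond.

Both levels are run on one set of geometries, from B3LYP-D3(BJ)/def2-SVP; all energies are electronic energies in the gas phase; each reaction energy is taken between the reactant and the product, each at its lowest located minimum. This step's reaction energy reads -50.1 kcal/mol at M06-2X/def2-TZVP and -48.0 kcal/mol at ωB97M-V/def2-TZVP, a shift of +2.1 kcal/mol. In this class, with 253 steps counted, the shift has a median of +2.2 kcal/mol, eight of ten from +1.8 kcal/mol to +2.6 kcal/mol; this step is among those counted and lies inside that span. For a further step of this class, the estimate of the reaction energy at ωB97M-V/def2-TZVP is the value at M06-2X/def2-TZVP plus 2.2 kcal/mol, usually to within 0.4 kcal/mol (how far the span above reaches from its median); such a margin covers the move from one level to the other and says nothing of the error left at the second. Worked on this step, -50.1 kcal/mol plus 2.2 kcal/mol makes -47.9 kcal/mol; at ωB97M-V/def2-TZVP the calculation gives -48.0 kcal/mol; 0.1 kcal/mol apart, inside the margin.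

How often such an estimate holds was counted on some computed cases of the class; for further cases it may hold less often.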